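Which way round does the ring close when this azide meets this alkene?

Start with the two molecules as drawn. The azide is `COC(=O)[N:5]=[N+:2]=[N-:8]`. Its three nitrogens form a chain: N5 carries the ester group, N2 is the middle atom, and N8 is the bare terminal atom. The alkene is `CCC[CH:9]=[CH2:3]`. Its double bond joins C9, which carries the propyl chain, to C3, a methylene end. So each partner brings one substituted reacting atom and one unsubstituted reacting atom. The two outer nitrogens must each take one alkene carbon, and there are two ways to pair them.

One pairing is `COC(=O)[N:5]=[N+:2]=[N-:8].CCC[CH:9]=[CH2:3]>>CCC[C@@H:9]1[N:8]=[N:2][N:5](C(=O)OC)[CH2:3]1`. In it N5-C3 and N8-C9 form. The substituted carbon ends up on the terminal nitrogen, and the path takes its name from that: the substituted carbon at terminal nitrogen path. Its product is `CCC[C@H]1CN(C(=O)OC)N=N1`.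

The other pairing is `COC(=O)[N:5]=[N+:2]=[N-:8].CCC[CH:9]=[CH2:3]>>CCC[C@@H:9]1[N:5](C(=O)OC)[N:2]=[N:8][CH2:3]1`. Here N5-C9 and N8-C3 form, and the product is `CCC[C@H:9]1[CH2:3][N:8]=[N:2][N:5]1C(=O)OC`. This one is the substituted carbon at substituted nitrogen path. On both paths the alkene's double bond between C3 and C9 drops to a single bond, and N5-N2 drops to a single bond as well. On both, the reacting atoms form a ring of five atoms at the transition state.

Take first what a forecaster expected from the structures alone. The forecaster reasoned that the ester group would pull electron density out of the azide and leave the alkene as the electron-rich partner. It reasoned that the filled orbital of the alkene should be polarized toward C3, and it mistook N5 for the electrophilic end of the dipole, which in an azide is the terminal nitrogen, N8. The forecaster argued that the best electronic match would therefore bond C3 to N5 and C9 to N8. The forecaster thought that the propyl chain on C9 would come into contact with the ester group on N5 in the rival path. The forecaster expected that the substituted carbon at terminal nitrogen path would have the lower barrier. The forecaster reasoned that weak polarization of the alkene would keep the gap between the two barriers moderate.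

Now to the calculation. The setting, unless another is named: electronic energy, ωB97M-V/def2-TZVP//B3LYP-D3(BJ)/def2-SVP, the gas phase, with a barrier measured from the separated molecules. Concerning the order of the two barriers, the blind forecast that the substituted carbon at terminal nitrogen path would have the lower barrier does not hold: the barrier in electronic energy above the separated molecules at ωB97M-V/def2-TZVP//B3LYP-D3(BJ)/def2-SVP in the gas phase on the substituted carbon at terminal nitrogen path, 20.7 kcal/mol, is higher than that on the substituted carbon at substituted nitrogen path, 19.6 kcal/mol. The blind forecast of 2.5 kcal/mol for the gap by which the substituted carbon at terminal nitrogen path would lie below the other, both barriers taken in electronic energy above the separated molecules at ωB97M-V/def2-TZVP//B3LYP-D3(BJ)/def2-SVP in the gas phase, came out 3.6 kcal/mol too large.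

Next, walk along each path to its transition state. For the question of how far a bond has come, the bond orders are of Wiberg's kind, in the IAO basis, at B3LYP-D3(BJ)/def2-SVP. Begin with the substituted carbon at terminal nitrogen path. There N5-C3 has made 32% of its change in bond order at the transition state of the substituted carbon at terminal nitrogen path, and N8-C9 has made 36% of its change in bond order. Its saddle point has a synchronicity of 0.94 at the transition state of the substituted carbon at terminal nitrogen path.

Then comes the other path, where N5 and N8 have exchanged their carbon partners. Here N5-C9 has made 29% of its change in bond order at the transition state of the substituted carbon at substituted nitrogen path, and N8-C3 has made 36% of its change in bond order. Its saddle point comes with a synchronicity of 0.89 at the transition state of the substituted carbon at substituted nitrogen path.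

Now set the two paths beside each other: the barrier in electronic energy above the separated molecules at ωB97M-V/def2-TZVP//B3LYP-D3(BJ)/def2-SVP in the gas phase of the substituted carbon at terminal nitrogen path lies 1.1 kcal/mol above that of the substituted carbon at substituted nitrogen path. The substituted carbon at substituted nitrogen path is favoured over the substituted carbon at terminal nitrogen path, of the paths computed.

Where do the two transition states stand on their paths? The transition state is early in both paths. How far have the forming bonds come on each? The mean share of their change in bond order that the two forming bonds have made at the transition state of the substituted carbon at substituted nitrogen path, 33%, and that at the transition state of the substituted carbon at terminal nitrogen path, 34%, are about the same. And what of the two products? The reaction energy in electronic energy between the separate, relaxed molecules of the two sides at ωB97M-V/def2-TZVP//B3LYP-D3(BJ)/def2-SVP in the gas phase on the substituted carbon at substituted nitrogen path, -33.3 kcal/mol, and that on the substituted carbon at terminal nitrogen path, -32.6 kcal/mol, are about the same. The calculation holds one pair of barriers still: the barrier in electronic energy above the separated molecules at B3LYP-D3(BJ)/def2-SVP in the gas phase on the substituted carbon at substituted nitrogen path, 12.4 kcal/mol, is lower than that on the substituted carbon at terminal nitrogen path, 13.6 kcal/mol.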